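Which bonds have to be made and broken in `C=[C:3]=[C:7](/[C:4](O)=C/C)[NH2:5]>>C=[C:3]([C-:7]=[NH2+:5])/[C:4](O)=C/C`, and what does the barrier of that step come to?

This step is classed by the bonds that change in it: a carbon-carbon bond forms, a carbon-carbon bond breaks, a carbon-nitrogen single bond becomes a double bond and a carbon-carbon double bond becomes a single bond; the other members are steps that start from one molecule, taken from a public data set and computed anew, that share this pattern. The class takes in which changing bonds share an atom and leaves out all else in a structure; in size the members go up to 10 non-hydrogen atoms.

C4-C3 is the bond to make and C4-C7 the bond to break, and both belong to C4, so that carbon changes its partner from C7 to C3. The reactant is an open chain of six carbons. C3 is the middle atom of an allene, with a methylene group on one side and C7 on the other. C7 bears the amino group through N5 and holds C4 by a single bond. C4 bears a hydroxyl group and a double bond to a carbon that carries a methyl group, so C4 is an enol carbon. In the same step C7-N5 rises to a double bond and C7-C3 drops to a single bond. At the saddle point C3, C4 and C7 form a three-membered ring, and N5 lies outside it. In the product C3 holds C4 and C7 by single bonds, C7 bears a formal negative charge and N5, with its two hydrogens, a formal positive charge.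

Both barriers count from the minimum at the reactant end of the path, at B3LYP-D3(BJ)/def2-SVP in the gas phase, with geometries and harmonic frequencies of that level; in this class one molecule passes through the saddle point. Vibrations keep half a quantum each even at absolute zero: the zero-point energy; its change on the way to the saddle point goes into the barrier. This step's barrier goes from 58.5 kcal/mol in electronic energy to 56.2 kcal/mol with zero-point energy: by -2.3 kcal/mol. The class is counted over 110 steps: their median correction is -2.0 kcal/mol, and four in five of them fall between -2.6 kcal/mol and -1.6 kcal/mol; the step told here lies inside that range. On a further step of the class take 2.0 kcal/mol off the electronic barrier and keep a margin of 0.6 kcal/mol: that held in at least four of five counted steps. Applied here the rule yields 56.5 kcal/mol, the calculation 56.2 kcal/mol; that leaves 0.3 kcal/mol, which is inside the margin.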